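`F[B-:8](F)([CH2:2][CH:1]=[CH2:3])[N+:9](CC1OCCO1)=[CH2:7]`

Take nothing on trust, and begin by walking round the ring in which the bonds change: C3, C1, C2, B8, N9, C7, and back to C3. That makes six atoms, and the link between C7 and C3 is absent from the reactant as drawn. The reaction as drawn is `F[B-:8](F)([CH2:2][CH:1]=[CH2:3])[N+:9](CC1OCCO1)=[CH2:7]>>F[B:8](F)[N:9](CC1OCCO1)[CH2:7][CH2:3][CH:1]=[CH2:2]`.

As drawn, from left to right, this step is a transfer of the allyl group from boron to the imine carbon within the adduct of an allylborane with an imine, over a ring of six, giving an aminoborane.

Read the left side with care. B8 bears two fluorines, the carbon C2 and the nitrogen N9, and it carries the formal negative charge. N9 carries the formal positive charge, a double bond to the methylene end C7, and a methylene group joined to a ring of five atoms with two oxygens. C2 is joined to C1, and C1 is doubly bonded to C3.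

Now the right side. C3-C7 forms and C2-B8 breaks. C1-C2 rises to a double bond, C3-C1 drops to a single bond, and N9-C7 drops to a single bond. B8 keeps its two fluorines and stays on N9, and both formal charges are gone. A drawing gives no height and no timing; those stay open.

Any height needs its terms fixed: unless something else is named, an energy here is an electronic energy at B3LYP-D3(BJ)/def2-SVP in the gas phase and a barrier is counted from the minimum at the reactant end of the path. Likewise, bond orders are Wiberg bond orders in the IAO basis and charges are IAO charges.

How long are C3-C7 and C2-B8 on the way up? At 25% of the stretch of the path in which the bonds change, the electronic energy at B3LYP-D3(BJ)/def2-SVP in the gas phase is 5.5 kcal/mol above the minimum at the reactant end of the path, with C3-C7 at 2.57 Å (bond order 0.11), C2-B8 at 1.70 Å (0.77).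

Where does the transition state lie? The transition state lies at 51% of the stretch of the path in which the bonds change. The six atoms of the ring lie there roughly as in the boat form of cyclohexane.

How high is that point? The calculation gives a barrier of 10.1 kcal/mol at B3LYP-D3(BJ)/def2-SVP in the gas phase, in electronic energy, above the minimum at the reactant end of the path. Beside it stands a barrier of 14.0 kcal/mol at ωB97M-V/def2-TZVP//B3LYP-D3(BJ)/def2-SVP in the gas phase, in electronic energy, above the minimum at the reactant end of the path.

And how far have C3-C7 and C2-B8 moved there? At the transition state the two forming and breaking bonds stand, on average, at 40% of their change in bond order; under 40% counts as early and over 60% as late, so it is central; the per cent of the stretch measures something else, the place on the way.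

Do those two bonds change together, or one after the other? Along the path C3-C7 and C2-B8 change together.

Is either of them ahead at the transition state? C3-C7 and C2-B8 are about equally far along at the transition state. The path has a single stage.

And past the saddle point: what is left of C2-B8, and how much stands of C3-C7? At 97% of the stretch of the path in which the bonds change, the electronic energy at B3LYP-D3(BJ)/def2-SVP in the gas phase is 16.3 kcal/mol below the minimum at the reactant end of the path, with C3-C7 at 1.59 Å (bond order 0.94), C2-B8 at 2.53 Å (0.06).

The path goes on beyond the point at 97% of that stretch: the energy there is still 10.4 kcal/mol above the minimum at the product end of the path. The step has a reaction energy of -26.7 kcal/mol at B3LYP-D3(BJ)/def2-SVP in the gas phase, in electronic energy, between the minima at the two ends of the path.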